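Five reacting atoms form the ring in which the bonds change at the saddle point of this step: `C[Se@@:5](=[O:3])[C:9](C)(C)[CH2:7]CCC#N>>C[Se:5][OH:3].C[C:9](C)=[CH:7]CCC#N`. The step drawn here, read from left to right, is a selenoxide syn elimination. The five atoms of that ring are H7, O3, Se5, C9 and C7. In the reactant, `C[Se@@:5](=[O:3])[C:9](C)(C)[CH2:7]CCC#N`, the selenium atom Se5 is drawn as a stereocentre and carries a methyl group, the doubly bonded oxygen O3 and the carbon C9. C9 bears two methyl groups and no hydrogen, and it is bonded to C7. C7 is a methylene carbon: it holds H7, another hydrogen, and a chain of two further methylene groups that ends in a cyano group. Two bonds break, H7-C7 and C9-Se5, and one new bond forms, H7-O3. In the same step C7-C9 rises to a double bond and Se5-O3 drops to a single bond. Two molecules result. In `C[Se:5][OH:3]`, Se5 now bears the methyl group and O3, and O3 bears the former H7. In the alkene `C[C:9](C)=[CH:7]CCC#N`, C9 bears its two methyl groups, and C7 bears one hydrogen and the chain. The two barriers are taken from the reactant at its lowest located minimum; one level serves throughout, B3LYP-D3(BJ)/def2-SVP in the gas phase, for geometries and harmonic frequencies too; in this class one molecule passes through the saddle point. Zero-point energy is what a molecule's vibrations keep at absolute zero; a barrier takes in its change from starting point to saddle point. With zero-point energy the barrier of this step reads 13.7 kcal/mol, in electronic energy 17.2 kcal/mol: they differ by the correction, -3.5 kcal/mol. Among 158 steps of this class the correction runs from -3.9 kcal/mol to -3.1 kcal/mol in four cases of five, with -3.6 kcal/mol as its median; the step told here lies inside that range. Expect a further step's barrier with zero-point energy to be its electronic barrier less 3.6 kcal/mol, with a margin of 0.5 kcal/mol, as in at least four of five counted steps of the class. Applied here the rule yields 13.6 kcal/mol, the calculation 13.7 kcal/mol; that leaves 0.1 kcal/mol, which is inside the margin. With the geometries unchanged, a better level, ωB97M-V/def2-TZVP, gives this step an electronic barrier of 25.4 kcal/mol.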